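`[CH:4]1=[CH:6][CH2:7][S:5][CH:1]=[CH:3]1>>[CH:4](/[CH:6]=[CH2:7])=[CH:3]/[CH:1]=[S:5]`

`C[Si](C)(C)C[C:4]1=[CH:6][CH2:7][S:5][CH:1]=[CH:3]1>>C[Si](C)(C)C/[C:4]([CH:6]=[CH2:7])=[CH:3]/[CH:1]=[S:5]`

As drawn, from left to right, either reaction is a six-electron ring opening of a 2H-thiopyran, in which the bond from sulfur to the saturated ring carbon breaks, to an open-chain thiocarbonyl compound with a cis middle double bond.

Same in the hydrogen member and the (trimethylsilyl)methyl member: a six-membered ring of C4, C6, C7, S5, C1 and C3, with sulfur S5 bonded to the saturated methylene carbon C7 and to C1. The ring holds two double bonds, C6-C4 and C3-C1, joined through the C4-C3 single bond. One bond breaks, S5-C7, and none forms; that opens the ring. Along the new chain the drawing rewrites the rest: S5-C1 rises to a double bond, C7-C6 rises to a double bond and C4-C3 rises to a double bond, while C6-C4 drops to a single bond and C3-C1 drops to a single bond.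

The one change is the group on C4. The hydrogen member has hydrogen there; the (trimethylsilyl)methyl member has a methylene carbon bonded to a silicon bearing three methyl groups. C4 is neither end of the breaking bond: it sits two bonds from C7 through C6, and three from S5 through C3 and C1. It is, though, an atom of both C6-C4 and C4-C3. The group's own bond to C4 stays intact.

Each product is an open chain running S5, C1, C3, C4, C6, C7, with a thiocarbonyl end at C1 and a terminal methylene at C7; in the (trimethylsilyl)methyl member the group is still on C4.

Two barriers that lie 1.0 kcal/mol or less apart count as too close to call; one set of geometries, from B3LYP-D3(BJ)/def2-SVP, serves both levels; all barriers here are electronic energies in the gas phase; the zero of both barriers is the reactant at its lowest located minimum.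

At M06-2X/def2-TZVP the barrier is 30.9 kcal/mol for the hydrogen member and 29.0 kcal/mol for the (trimethylsilyl)methyl member; between the two lies a gap of 1.9 kcal/mol, the (trimethylsilyl)methyl member being the lower.

For the hydrogen member the barrier at ωB97M-V/def2-TZVP is 31.9 kcal/mol, for the (trimethylsilyl)methyl member it is 30.2 kcal/mol; between the two lies a gap of 1.7 kcal/mol, the (trimethylsilyl)methyl member being the lower.

With the change of level the hydrogen member's barrier moves by +1.0 kcal/mol and the (trimethylsilyl)methyl member's by +1.2 kcal/mol; the (trimethylsilyl)methyl member's barrier less the hydrogen member's makes a gap of -1.9 kcal/mol before the change and of -1.7 kcal/mol after, a move of 0.2 kcal/mol.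

Over 263 counted pairs, made of 242 reactions of this class, barriers move by 1.2 kcal/mol in the median, gaps by 0.2 kcal/mol, each taken without its sign; in eight of ten pairs the gap moves by 0.4 kcal/mol at most; where the gap is called at M06-2X/def2-TZVP, in 154 pairs, the order holds at ωB97M-V/def2-TZVP in 148, turns in none and is too close to call in 6; the count holds this pair too.

For a further pair of this class, the estimate of the gap at ωB97M-V/def2-TZVP is the gap at M06-2X/def2-TZVP, to within 0.4 kcal/mol in eight cases of ten; a barrier by itself moves by 1.2 kcal/mol in the median, at least twice as far as a gap (0.2 kcal/mol); these numbers are on the change of level alone, not on how true either level is.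

For this pair the gap's move is 0.2 kcal/mol: within the 0.4 kcal/mol of eight in ten; the (trimethylsilyl)methyl member has the lower barrier at M06-2X/def2-TZVP and at ωB97M-V/def2-TZVP alike: the order holds.

How often such an estimate holds was counted on some computed cases of the class; for further cases it may hold less often.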